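Student: When someone quotes the barrier of this cycloaddition, which number do they mean?

Tutor: Start with the structures as drawn. The diene is `CO[C:9]1=[CH:2][CH:3]=[CH:1]C1`, a five-membered ring in which C9 carries a methoxy group and C1 carries only hydrogen; both are joined to the ring's methylene carbon. The partner is `N#C[C:5]#[CH:6]`, where C5 bears the cyano group and C6 is the hydrogen end of the triple bond. C9-C5 forms and C1-C6 forms, giving the bicycle `CO[C@@:9]12[CH:2]=[CH:3][C@@H:1]([CH:6]=[C:5]1C#N)C2`. Inside the diene, C9-C2 drops to a single bond, C3-C1 drops to a single bond, and C2-C3 rises to a double bond; in the partner, C5-C6 drops from a triple to a double bond. The reacting atoms make a ring of six atoms at the transition state.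

From the structures alone, a forecaster reasoned that the cyano group should pull down the empty orbital of the alkyne and that the methoxy group should push up the filled orbital of the diene. It reasoned that the five-membered ring should already keep the diene in its reactive shape, so the climb was expected to lie below that of the unsubstituted pair. For the reaction energy, the forecaster argued that trading pi bonds for sigma bonds should release much energy, that the alkyne should add to this, and that the bicyclic frame should take back only a part.

Now the convention: energies are given in electronic energy at ωB97M-V/def2-TZVP//B3LYP-D3(BJ)/def2-SVP in the gas phase, unless something else is named, and a barrier is counted from the separated molecules. On that footing the saddle point stands behind a 13.3 kcal/mol barrier in electronic energy above the separated molecules at ωB97M-V/def2-TZVP//B3LYP-D3(BJ)/def2-SVP in the gas phase. The blind forecast of 19.0 kcal/mol for the barrier in electronic energy above the separated molecules at ωB97M-V/def2-TZVP//B3LYP-D3(BJ)/def2-SVP in the gas phase came out 5.7 kcal/mol too high. The two sides of the equation are linked by a reaction energy of -37.1 kcal/mol in electronic energy between the separate, relaxed molecules of the two sides at ωB97M-V/def2-TZVP//B3LYP-D3(BJ)/def2-SVP in the gas phase. As to that quantity, the blind forecast of -36.0 kcal/mol for the reaction energy in electronic energy between the separate, relaxed molecules of the two sides at ωB97M-V/def2-TZVP//B3LYP-D3(BJ)/def2-SVP in the gas phase came out 1.1 kcal/mol too high, which counts as a hit.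

Next, walk through the kinds of energy for the same saddle point. With the vibrations' lowest level included, going from electronic energy to electronic energy with zero-point energy at B3LYP-D3(BJ)/def2-SVP in the gas phase raises the barrier, counted from the separated molecules, by 1.3 kcal/mol. The enthalpy of activation is the difference in heat content between the transition state and its starting point, thermal energy of motion included. For this pair, going from electronic energy to enthalpy at B3LYP-D3(BJ)/def2-SVP in the gas phase moves the barrier, counted from the separated molecules, by 0.7 kcal/mol, which counts as about the same. The step onward is another matter: going from electronic energy to free energy (low modes after Grimme, 1 atm) at B3LYP-D3(BJ)/def2-SVP in the gas phase raises the barrier, counted from the separated molecules, by 12.8 kcal/mol. The calculation then arrives at a 26.2 kcal/mol barrier in free energy (low modes after Grimme, 1 atm) above the separated molecules at ωB97M-V/def2-TZVP//B3LYP-D3(BJ)/def2-SVP in the gas phase. Changing only the standard state leads to a 24.3 kcal/mol barrier in free energy (low modes after Grimme, 1 M) above the separated molecules at ωB97M-V/def2-TZVP//B3LYP-D3(BJ)/def2-SVP in the gas phase.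

Last, ask from where the count begins. The two partners can settle into a complex on the way to the saddle point, and from there one finds an 18.0 kcal/mol barrier in electronic energy above the complex of the two partners at ωB97M-V/def2-TZVP//B3LYP-D3(BJ)/def2-SVP in the gas phase. At the level of the geometry, counted from the complex of the two partners the barrier in electronic energy at B3LYP-D3(BJ)/def2-SVP in the gas phase is 6.4 kcal/mol higher than counted from the separated molecules. Keep basis-set superposition in mind: with a double-zeta basis, partners that sit close use each other's basis functions, so the complex and the saddle point both come out a few kcal/mol too low relative to the separated molecules.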